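At the reactant end of the path, with every bond still as drawn on the left, the reaction reads `[CH2:5]=[N+:8]=[N-:2].CC(C)(C)[C:1]1=[CH:3]CCC1>>CC(C)(C)[C@:1]12CCC[C@H:3]1[CH2:5][N:8]=[N:2]2`. The step drawn here, read from left to right, is a 1,3-dipolar cycloaddition of a diazo compound to an alkene. Take nothing on trust, and read the left side atom by atom. In the diazo compound, C5 carries two hydrogens and a double bond to N8. N8 bears the positive formal charge and a double bond to N2, and N2 bears the negative formal charge. The alkene is a ring of five carbons with a tert-butyl group on it. That group stands on C1. C1 has a double bond to C3, and C3 holds one hydrogen.

Now check the right side. C5 is joined to C3 and N2 is joined to C1, so two new bonds form. C1, C3, C5, N8 and N2 now make up a further ring of five atoms, and C1 and C3 belong to both rings. C3-C1 drops to a single bond, and so does C5-N8. The right side draws N8 and N2 joined by a double bond, and neither formal charge remains.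

A sceptic accepts no number until its terms are fixed. What follows is electronic energy at B3LYP-D3(BJ)/def2-SVP in the gas phase, with each barrier counted from the complex of the two partners, wherever nothing else is named. The bond orders are of Wiberg's kind, in the IAO basis.

The atoms to watch are the two pairs that must join. How far apart do C5 and C3 stand, and N2 and C1, and at what energy? The point at 2% of the stretch of the path in which the bonds change has an electronic energy at B3LYP-D3(BJ)/def2-SVP in the gas phase of 10.9 kcal/mol above the complex of the two partners, with 2.65 Å for C5-C3 (bond order 0.06), 2.66 Å for N2-C1 (0.05).

Where does the transition state lie? 33% of the stretch of the path in which the bonds change lies before the transition state. And how high does it stand? The computed answer is a barrier that comes to 19.1 kcal/mol above the complex of the two partners, in electronic energy at B3LYP-D3(BJ)/def2-SVP in the gas phase. Beside it stands a barrier that comes to 21.9 kcal/mol above the complex of the two partners, in electronic energy at ωB97M-V/def2-TZVP//B3LYP-D3(BJ)/def2-SVP in the gas phase.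

How far have the two forming bonds come at that transition state? At the transition state the two forming bonds stand, on average, at 31% of their change in bond order; under 40% counts as early and over 60% as late, so it is early; the per cent of the stretch measures something else, the place on the way. The path runs in one stage.

Past the transition state, how long are C5-C3 and N2-C1, and what bond orders do they carry? The point at 99% of the stretch of the path in which the bonds change has an electronic energy at B3LYP-D3(BJ)/def2-SVP in the gas phase of 24.4 kcal/mol below the complex of the two partners, with 1.55 Å for C5-C3 (bond order 0.98), 1.67 Å for N2-C1 (0.87). Yet the path goes on beyond the point at 99% of that stretch: the energy there is still 6.2 kcal/mol above the minimum at the product end of the path. The calculation gives a reaction energy that comes to -30.6 kcal/mol between the minima at the two ends of the path, in electronic energy at B3LYP-D3(BJ)/def2-SVP in the gas phase.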